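Bonds to make and break, read off `C1C[N+:9]([O-:8])=[CH:4]C1.C[N:6]=[CH2:1]>>C[N:6]1[O:8][N:9]2CCC[C@H:4]2[CH2:1]1`: C4-C1 forms and O8-N6 forms, while C4-N9 drops to a single bond and C1-N6 drops to a single bond. As drawn, from left to right, this step is a 1,3-dipolar cycloaddition of a nitrone to an imine. This way round is one of two ways in which these two partners could add; calculation alone does not settle which way such partners take in an experiment. The nitrone `[O-:8][N+:9]1=[CH:4]CCC1` is a five-membered ring of N9, C4 and three methylene groups. N9 carries the formal positive charge and O8, bonded to N9, the formal negative one. C4 is the double-bonded ring carbon and bears one hydrogen. The imine `[CH2:1]=[N:6]C` has a methylene end, C1, double-bonded to N6, and N6 bears a methyl group. In the product `C[N:6]1[CH2:1][C@@H:4]2CCC[N:9]2[O:8]1`, a new five-membered ring of C1, C4, N9, O8 and N6 shares C4-N9 with the old ring; the formal charges are gone, C4 is a stereocentre with one hydrogen, and N6 bears the methyl group, C1 and O8. The geometries come from B3LYP-D3(BJ)/def2-SVP; the barriers, electronic energies in the gas phase, count from the separated molecules. The transition state computed for this step is the endo one; the exo one lies lower in energy. At M06-2X/def2-TZVP this step's barrier is 27.2 kcal/mol, at ωB97M-V/def2-TZVP 25.5 kcal/mol: a move by -1.7 kcal/mol. Of its class 65 steps are computed alike: for them that move has a median of -0.7 kcal/mol, and eight of ten lie between -1.1 kcal/mol and -0.3 kcal/mol: this step lies under the lower end of that span. On a next step computed alike the M06-2X/def2-TZVP barrier and the class's median together estimate the barrier that ωB97M-V/def2-TZVP would give, allowance 0.4 kcal/mol: in the class itself that held for eight of ten or more of the steps. If nothing is added, this step's barrier at M06-2X/def2-TZVP is 1.7 kcal/mol off the one at ωB97M-V/def2-TZVP; counting the median in, the sum is 26.5 kcal/mol, the distance 1.0 kcal/mol: outside the allowance. None of the 65 steps counted is this step.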